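`CC(=O)/[CH:3]=[N+:2](\C)[CH2-:6].CC(C)[C:1]#[CH:9]`

Student: If the acetyl group on C3 is replaced by a methyl group, what happens to this cycloaddition?

Tutor: Let us begin with what is drawn, before any energy: `CC(=O)/[CH:3]=[N+:2](\C)[CH2-:6].CC(C)[C:1]#[CH:9]>>CC(=O)[C@H:3]1[N:2](C)[CH2:6][CH:9]=[C:1]1C(C)C`. In this acetyl member, C3 carries the acetyl group and a hydrogen and is double-bonded to N2. N2 bears the formal positive charge, a methyl group and the negatively charged methylene carbon C6. In the alkyne, C1 bears the isopropyl group and C9 is the terminal carbon. Two bonds form, C3-C1 and C6-C9, and a five-membered ring closes with N2 in it. C1-C9, drawn triple in the alkyne, is drawn double in the ring, and C3-N2 goes from double to single. The methyl member starts from `[CH2-:6]/[N+:2](C)=[CH:3]/C` instead, with a methyl group on C3 and the alkyne unchanged. The varied group therefore sits directly on an atom that gains a bond.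

What could one say from the structures alone? The forecaster reasoned that this alkyne would depend on electrons pushed into its empty orbital from a high-lying filled orbital of the other molecule. A methyl group on C3 should leave that filled orbital high. An acetyl group on C3 should pull it down and spread negative charge onto its oxygen. The forecaster argued that this stabilisation would be given up as C3 pyramidalized. The forecaster concluded that the methyl member should have the lower barrier, and it also guessed the size of the gap.

Unless something else is named, barriers are counted from the separated molecules and given in electronic energy, in the gas phase, at ωB97M-V/def2-TZVP//B3LYP-D3(BJ)/def2-SVP. The blind forecast that the methyl member would have the lower barrier holds: the barrier in electronic energy above the separated molecules at ωB97M-V/def2-TZVP//B3LYP-D3(BJ)/def2-SVP in the gas phase for the methyl member, -1.0 kcal/mol, is lower than that for the acetyl member, 5.0 kcal/mol. On the size of the gap, the blind forecast of 4.0 kcal/mol for the gap by which the methyl member would lie below the other, both barriers taken in electronic energy above the separated molecules at ωB97M-V/def2-TZVP//B3LYP-D3(BJ)/def2-SVP in the gas phase, came out 2.0 kcal/mol too small, which counts as a hit. Set side by side, the barrier in electronic energy above the separated molecules at ωB97M-V/def2-TZVP//B3LYP-D3(BJ)/def2-SVP in the gas phase of the methyl member lies 6.0 kcal/mol below that of the acetyl member.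

Now let us look at each transition state, one bond at a time. The changed group stands on C3. The bond to ask about next is C3-C1. C3-C1 at the transition state of the acetyl member, 2.59 Å, and that bond at the transition state of the methyl member, 2.60 Å, are about the same. Now take the other new bond, at the methylene end. C6-C9 at the transition state of the acetyl member, 2.24 Å, is shorter than that bond at the transition state of the methyl member, 2.54 Å.

For how far the bonds have come, bond orders are Wiberg bond orders in the IAO basis, at B3LYP-D3(BJ)/def2-SVP. The mean share of their change in bond order that the two forming bonds have made at the transition state of the acetyl member, 25%, is larger than that at the transition state of the methyl member, 16%. The transition state is early in both members. How evenly do the two forming bonds change? The synchronicity at the transition state of the acetyl member, 0.79, is smaller than that at the transition state of the methyl member, 0.95. Within the methyl member, C6-C9 and C3-C1 are about equally far along at the transition state of the methyl member.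

Where does the step end? The reaction energy in electronic energy between the separate, relaxed molecules of the two sides at ωB97M-V/def2-TZVP//B3LYP-D3(BJ)/def2-SVP in the gas phase for the acetyl member, -75.8 kcal/mol, is higher than that for the methyl member, -91.4 kcal/mol.

Does the C6-C9 distance at the transition state go along with the barrier in this pair?

In this pair the lower barrier in electronic energy above the separated molecules at ωB97M-V/def2-TZVP//B3LYP-D3(BJ)/def2-SVP in the gas phase goes with the longer C6-C9 distance at the transition state.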